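Which bonds have to be made and which broken, by atom label, in `O=c1o[cH:6][cH:8][cH:1][cH:7]1.COC(=O)[C:2](CO)=[CH2:3]>>COC(=O)[C@@:2]1(CO)[C@H:6]2OC(=O)[C@H:7]([CH:1]=[CH:8]2)[CH2:3]1`?

As drawn, from left to right, this step is a Diels-Alder reaction of a 2-pyrone with an alkene.

Two bonds form, C7-C3 and C6-C2. No bond breaks.

Which drawn bonds change between double and single? C3-C2 drops to a single bond, C7-C1 drops to a single bond, C8-C6 drops to a single bond, and C1-C8 rises to a double bond.

What are the two molecules on the left? The pyrone is a six-membered ring of five carbons and one oxygen, with a carbonyl group on a ring carbon next to that oxygen. The alkene has a methylene end, and its other carbon carries a methyl ester group and a hydroxymethyl group.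

What sits at the reacting atoms? C6 is the ring carbon bonded to the ring oxygen, and it bears one hydrogen. C7 is bonded to the carbonyl carbon of the ring, and it also bears one hydrogen. In the alkene, C2 is the carbon with the two groups and C3 is the methylene end.

What stands on the right? The product is one bicyclic molecule that holds all the atoms of both reactants. C6 and C7 are its bridgeheads, joined by three two-atom bridges: C8 and C1; the ring oxygen and the carbonyl carbon; C2 and C3. It is drawn as one stereoisomer, with stereocentres at C2, C6 and C7.

Both levels are run on one set of geometries, from B3LYP-D3(BJ)/def2-SVP; each reaction energy is taken between the separate, relaxed molecules of the two sides; the energies are electronic, in the gas phase.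

For this step the calculation gives a reaction energy of -27.4 kcal/mol at B3LYP-D3(BJ)/def2-SVP and of -18.5 kcal/mol at B3LYP-D3(BJ)/def2-TZVP; that is a shift of +8.9 kcal/mol.

Over 317 counted steps of this class, the median shift is +7.0 kcal/mol and eight of ten fall between +6.2 kcal/mol and +8.4 kcal/mol; among those counted, this step lies over that span.

As to a further step of the class, the reaction energy at B3LYP-D3(BJ)/def2-TZVP is estimated as the one at B3LYP-D3(BJ)/def2-SVP plus 7.0 kcal/mol, usually to within 1.4 kcal/mol, as far as that span reaches from the median; the margin tells how well the one level can stand in for the other in this class, not how accurate either is.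

On this step: -27.4 kcal/mol plus 7.0 kcal/mol gives -20.4 kcal/mol; the calculation at B3LYP-D3(BJ)/def2-TZVP has -18.5 kcal/mol, a gap of 1.9 kcal/mol, outside the margin.

How often such an estimate holds was counted on some computed cases of the class; for further cases it may hold less often.

On the same geometries the more reliable ωB97M-V/def2-TZVP gives this step a reaction energy of -31.1 kcal/mol.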